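In `O=C[C:6]1=[C:4](c2ccccc2)[CH2:7][C:8](=[O:3])[CH2:5]1>>O=C[C:6]([C:4](c1ccccc1)=[CH2:7])=[CH2:5].[C-:8]#[O+:3]`, a phenyl group stands on C4 and a formyl group on C6, and these two carbons share the double bond of the ring. The step drawn here, read from left to right, is a cheletropic loss of carbon monoxide from a cyclic ketone to a diene. The ring of the reactant `O=C[C:6]1=[C:4](c2ccccc2)[CH2:7][C:8](=[O:3])[CH2:5]1` has five members: C4, C6, C5, C8 and C7 in turn. C8 is the carbonyl carbon, double-bonded to O3, and a methylene carbon stands on each side of it, C7 next to C4 and C5 next to C6. C7-C8 breaks and C5-C8 breaks in the same step. C8 and O3 make up the second product, carbon monoxide `[C-:8]#[O+:3]`, drawn with a triple bond, a formal negative charge on C8 and a formal positive charge on O3. C7-C4 rises to a double bond, as does C6-C5, and C4-C6 drops to a single bond. The other product, `[CH2:5]=[C:6](C=O)[C:4](=[CH2:7])c1ccccc1`, is an open-chain diene whose terminal methylene carbons are C7 and C5 and whose inner carbons are C4 and C6. The zero of every barrier is the reactant at its lowest located minimum; every structure stays as optimised in the gas phase; a solvent model changes the energy alone; one level serves throughout, B3LYP-D3(BJ)/def2-SVP, and the energies are electronic. This step's barrier stands at 57.9 kcal/mol in a conductor-like polarizable continuum model of acetonitrile and at 60.0 kcal/mol in the SMD (solvation model based on density) continuum model of acetonitrile; that makes a shift of +2.1 kcal/mol. Taking the 453 counted steps of the class together, the shift of the barrier has +1.3 kcal/mol as its median and +1.0 kcal/mol to +2.1 kcal/mol as the span of eight in ten; this step is one of the counted; it lies at the upper edge of that span. Where a further step of this class comes in, the barrier in the SMD model of acetonitrile is estimated as the one in the conductor-like model of acetonitrile plus 1.3 kcal/mol, in most cases within 0.8 kcal/mol (so far does the span reach from its median); the margin is on the shift alone, not on how true either model is; at 0.8 kcal/mol the margin is over half of the median's 1.3 kcal/mol: the rule says which way the barrier shifts rather than how far. Worked through for this step, 57.9 kcal/mol plus 1.3 kcal/mol equals 59.2 kcal/mol, beside 60.0 kcal/mol computed in the SMD model of acetonitrile; the gap, 0.8 kcal/mol, lies inside the margin; the barrier in the conductor-like model of acetonitrile, left as it is, lies 2.1 kcal/mol from the value computed in the SMD model of acetonitrile.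

How often such an estimate holds was counted on some computed cases of the class; for further cases it may hold less often.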